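The methoxy member: `CO/[CH:5]=[CH:1]/[O:2][CH2:7][C:9]#[CH:6]>>CO[C@H:5]([CH:6]=[C:9]=[CH2:7])[CH:1]=[O:2]`

The 4-methoxyphenyl member: `COc1ccc(/[CH:5]=[CH:1]/[O:2][CH2:7][C:9]#[CH:6])cc1>>COc1ccc([C@H:5]([CH:6]=[C:9]=[CH2:7])[CH:1]=[O:2])cc1`

Read from left to right, both reactions drawn here are of one class: each is a propargyl Claisen-type [3,3]-sigmatropic rearrangement to an allene.

Both reactions share one reacting chain, C5, C1, O2, C7, C9 and C6, whose atoms form a ring of six atoms at the transition state. Each reactant is a propargyl vinyl ether: O2 joins the vinyl carbon C1 to the methylene carbon C7, and C7 carries the alkyne C9-C6, whose end C6 bears a hydrogen. C5, the other vinyl carbon, is doubly bonded to C1 and carries one hydrogen and the group that varies. In each reaction the new bond C5-C6 forms and O2-C7 breaks. C1-O2 rises to a double bond and C5-C1 drops to a single bond. C7-C9 rises to a double bond, and the triple bond C9-C6 becomes a double bond. The one change between the members is the group on C5, an atom that gains a bond. In the methoxy member, the oxygen of a methoxy group is bonded directly to C5. In the 4-methoxyphenyl member, C5 carries a benzene ring through one ring carbon, and a methoxy group stands on the opposite ring carbon. Each product is an aldehyde with C1 as its carbonyl carbon and O2 as its oxygen. C5 is a stereocentre that bears the varied group, a hydrogen and the allene C6, C9, C7, which ends in a methylene at C7.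

All barriers here come from one level, B3LYP-D3(BJ)/def2-SVP, in the gas phase; one set of geometries, from B3LYP-D3(BJ)/def2-SVP, serves both kinds of energy, and the harmonic frequencies come from there too; both members' barriers are counted from the reactant at its lowest located minimum; no lower barrier is named where the two lie within 1.0 kcal/mol; a zero-point-corrected energy holds the electronic energy and the zero-point energy of the harmonic vibrations. In electronic energy the barrier is 23.7 kcal/mol for the methoxy member and 26.2 kcal/mol for the 4-methoxyphenyl member: the two lie 2.5 kcal/mol apart, and the methoxy member has the lower barrier. In the zero-point-corrected energy the calculation gives 21.9 kcal/mol for the methoxy member and 24.2 kcal/mol for the 4-methoxyphenyl member: the two lie 2.3 kcal/mol apart, and the methoxy member has the lower barrier. With the change of the kind of energy the methoxy member's barrier moves by -1.8 kcal/mol and the 4-methoxyphenyl member's by -2.0 kcal/mol; taken as the 4-methoxyphenyl member's barrier less the methoxy member's, the gap is +2.5 kcal/mol in electronic energy and +2.3 kcal/mol in the zero-point-corrected energy, a move of 0.2 kcal/mol. For the 80 pairs counted in this class, which 55 reactions make up, the sizes of the moves have these medians: 2.0 kcal/mol for a barrier, 0.2 kcal/mol for a gap; for eight of ten gaps the move is 0.4 kcal/mol or less; taken over the 65 pairs whose gap is called in electronic energy: the same order in the zero-point-corrected energy in 64, the other order in none, too close to call in 1; this pair is one of those counted. Turning to a further pair of the class, carry the gap over from electronic energy to the zero-point-corrected energy unchanged and allow 0.4 kcal/mol, which covers eight cases of ten; against a gap's 0.2 kcal/mol, a barrier's own median move is 2.0 kcal/mol: twice as much or more; these numbers are on the change of the kind of energy alone, not on how true the harmonic treatment is. This pair's own move of the gap, 0.2 kcal/mol, lies within the 0.4 kcal/mol that covers eight cases of ten; the methoxy member has the lower barrier in electronic energy and in the zero-point-corrected energy alike: the order holds.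

How often such an estimate holds was counted on some computed cases of the class; for further cases it may hold less often.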